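In `C[C:7]1=[CH:6][CH2:4][C:9](=[O:1])[C@@H:8]1C>>C/[C:7]([CH:6]=[CH2:4])=[CH:8]/C.[C-:9]#[O+:1]`, methyl groups sit on C7 and on C8, two ring atoms joined to each other, while C4 and C6 carry only hydrogen. C9 is the carbonyl carbon of the ketone `C[C:7]1=[CH:6][CH2:4][C:9](=[O:1])[C@@H:8]1C`: it bears O1 by a double bond and has no hydrogen, and its two ring neighbours are C4, a methylene carbon, and C8, a carbon with one hydrogen and one methyl group. C8 is the stereocentre of the ketone. C7 has no hydrogen and stands at one end of the ring double bond; C6, with one hydrogen, stands at the other end. Five atoms make up the ring of the ketone: C4, C6, C7, C8 and C9. Each neighbour of the carbonyl carbon is also joined to one end of the double bond, C4 to C6 and C8 to C7. The two sides of the carbonyl group differ as drawn: a methyl group lies on the side of C8, and the side of C4 has none.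

The step drawn here, read from left to right, is a cheletropic loss of carbon monoxide from a cyclic ketone to a diene.

Two bonds break, C4-C9 and C8-C9, and both are bonds to the carbonyl carbon. C9 and O1 leave the ring as carbon monoxide, `[C-:9]#[O+:1]`, drawn with a triple bond, a formal negative charge on C9 and a formal positive charge on O1. The double bond C9-O1 rises to that triple bond. The four remaining ring carbons stay joined as an open chain, the diene `[CH2:4]=[CH:6]/[C:7](C)=[CH:8]\C`. C4-C6 rises to a double bond, and C4 becomes the methylene end of the diene. C7-C8 rises to a double bond, and C8 becomes the other end of the diene, still with its hydrogen and its methyl group. C6-C7, the double bond of the ketone, drops to a single bond and links the two double bonds of the diene. The stereocentre at C8 is lost, as C8 is doubly bonded in the diene. The methyl group on C7 stays on an inner carbon of the chain. No pair of atoms that stand apart in the ketone becomes bonded in the products.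

A bond's progress is the share made of its change in Wiberg bond order from end to end of the path; the energies, electronic, in the gas phase, at B3LYP-D3(BJ)/def2-SVP, count from the minimum at the reactant end of the path. This step's barrier is 57.7 kcal/mol and its reaction energy +29.6 kcal/mol. The saddle point has C4-C9 at 2.23 Å (bond order 0.35) and C8-C9 at 2.08 Å (bond order 0.42). On the mean the two breaking bonds have come 60% of their way at the saddle point; the 333 steps of its class computed alike show a median of 58%, eight of ten between 56% and 60%: this step lies at the upper edge of that span, within a point of its end. Up to a reaction energy of +28.4 kcal/mol, their median, these steps make up the less uphill half, with saddle points at a median of 57%; the other half at 58%: within a point of each other: in this class the two halves do not part; this step is of the more uphill half. Beside two other classes computed alike, from the most downhill on, each with its median reaction energy and the median of how far the bonds have come at its saddle points: a 1,3-dipolar cycloaddition of a sulfine (a thiocarbonyl oxide) to an alkyne, 405 steps: -57.5 kcal/mol, 30%; a [2+2] cycloaddition of two ketenes to a 4-alkylidene beta-lactone (the diketene type), 251 steps: -30.8 kcal/mol, 33%; this step's class, 333 steps: +28.4 kcal/mol, 58%. Eight of ten or more of the steps of this step's class keep within 2 points of its median; allow for as much on a next step of the class. At the more reliable ωB97M-V/def2-TZVP the median reaction energy for the 1,3-dipolar cycloaddition of a sulfine to an alkyne would be about -50 kcal/mol in place of -57.5 kcal/mol.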